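Start with the groups on the reacting atoms in `CO[C:1](=O)[CH-:6]S(C)(=O)=O.C[C:5](C)=[CH:8][CH:7]=[O:3]>>CO[C:1](=O)[C@@H:6](S(C)(=O)=O)[C:5](C)(C)/[CH:8]=[CH:7]\[O-:3]`. C6 carries the negative charge, and the ester group, through C1, and the methylsulfonyl group both sit on it. C5 carries two methyl groups and is doubly bonded to C8. C8 is joined to C7, the aldehyde carbon, which is doubly bonded to O3. What must change? C6-C5 is the new bond, C5-C8 drops to a single bond, C8-C7 rises to a double bond and C7-O3 drops to a single bond. As drawn, from left to right, this step is a conjugate addition to an unsaturated carbonyl compound.

How high is the barrier of this step, then? And is it one number or several? You need a convention before you can say. The level is ωB97M-V/def2-TZVP//B3LYP-D3(BJ)/ma-def2-SVP (with p functions on hydrogen) in a conductor-like polarizable continuum model of dimethyl sulfoxide and the energies are given in electronic energy, unless something else is named; a barrier is counted from the separated molecules; the geometries were optimised in that medium too. The calculation gives an 11.1 kcal/mol barrier in electronic energy above the separated molecules at ωB97M-V/def2-TZVP//B3LYP-D3(BJ)/ma-def2-SVP (with p functions on hydrogen) in a conductor-like polarizable continuum model of dimethyl sulfoxide. Now go from that kind of energy to the next, one at a time.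

What happens when zero-point energy comes in? Next comes a 12.7 kcal/mol barrier in electronic energy with zero-point energy above the separated molecules at ωB97M-V/def2-TZVP//B3LYP-D3(BJ)/ma-def2-SVP (with p functions on hydrogen) in a conductor-like polarizable continuum model of dimethyl sulfoxide. And enthalpy? Here you read a 12.1 kcal/mol barrier in enthalpy above the separated molecules at ωB97M-V/def2-TZVP//B3LYP-D3(BJ)/ma-def2-SVP (with p functions on hydrogen) in a conductor-like polarizable continuum model of dimethyl sulfoxide. The next kind of barrier is the reversible work, at fixed temperature and pressure, that takes the starting state of the count up to the saddle point. For this saddle point you have a 26.8 kcal/mol barrier in free energy (harmonic, 1 atm) above the separated molecules at ωB97M-V/def2-TZVP//B3LYP-D3(BJ)/ma-def2-SVP (with p functions on hydrogen) in a conductor-like polarizable continuum model of dimethyl sulfoxide. What if the low modes are handled another way? The computed value is then a 27.4 kcal/mol barrier in free energy (low modes after Grimme, 1 atm) above the separated molecules at ωB97M-V/def2-TZVP//B3LYP-D3(BJ)/ma-def2-SVP (with p functions on hydrogen) in a conductor-like polarizable continuum model of dimethyl sulfoxide. And the standard state? Take the other one and you find a 24.9 kcal/mol barrier in free energy (harmonic, 1 M) above the separated molecules at ωB97M-V/def2-TZVP//B3LYP-D3(BJ)/ma-def2-SVP (with p functions on hydrogen) in a conductor-like polarizable continuum model of dimethyl sulfoxide. With the low modes handled the other way, you arrive at a 25.5 kcal/mol barrier in free energy (low modes after Grimme, 1 M) above the separated molecules at ωB97M-V/def2-TZVP//B3LYP-D3(BJ)/ma-def2-SVP (with p functions on hydrogen) in a conductor-like polarizable continuum model of dimethyl sulfoxide.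

All of these count from the separated molecules. Where else can the count begin? The two partners form a complex, and you can read the path from there. From that complex the calculation shows a 14.2 kcal/mol barrier in electronic energy above the complex of the two partners at ωB97M-V/def2-TZVP//B3LYP-D3(BJ)/ma-def2-SVP (with p functions on hydrogen) in a conductor-like polarizable continuum model of dimethyl sulfoxide. The same starting point carries a 19.3 kcal/mol barrier in free energy (harmonic, 1 M) above the complex of the two partners at ωB97M-V/def2-TZVP//B3LYP-D3(BJ)/ma-def2-SVP (with p functions on hydrogen) in a conductor-like polarizable continuum model of dimethyl sulfoxide. How far apart do the two zeros lie? Counted from the complex of the two partners the barrier in electronic energy at B3LYP-D3(BJ)/ma-def2-SVP (with p functions on hydrogen) in a conductor-like polarizable continuum model of dimethyl sulfoxide is 2.8 kcal/mol higher than counted from the separated molecules. Keep basis-set superposition in mind: with a double-zeta basis, partners that sit close use each other's basis functions, so the complex and the saddle point both come out a few kcal/mol too low relative to the separated molecules.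

Where does the step lead? The path shows a reaction energy of 3.0 kcal/mol in electronic energy between the minima at the two ends of the path at B3LYP-D3(BJ)/ma-def2-SVP (with p functions on hydrogen) in a conductor-like polarizable continuum model of dimethyl sulfoxide. The step has a reaction energy of 1.3 kcal/mol in electronic energy between the minima at the two ends of the path at ωB97M-V/def2-TZVP//B3LYP-D3(BJ)/ma-def2-SVP (with p functions on hydrogen) in a conductor-like polarizable continuum model of dimethyl sulfoxide.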